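`c1ccc([C:7]#[N+:1][CH2-:2])cc1.c1coc([C:5]#[CH:9])c1`

Two bonds have to be made, C7-C9 and C2-C5, and none has to be broken outright, as the drawing has it: `c1ccc([C:7]#[N+:1][CH2-:2])cc1.c1coc([C:5]#[CH:9])c1>>c1ccc([C:7]2=[N:1][CH2:2][C:5](c3ccco3)=[CH:9]2)cc1`. Take nothing in that line on trust and read it atom by atom. On the left, C7 carries a phenyl group and is joined to N1, which bears the formal plus charge. N1 in turn is joined to C2, a methylene end with two hydrogens and the formal minus charge. In the other molecule, C5 carries a furan ring and C9 is the terminal carbon, with one hydrogen on it. C9-C5 and C7-N1 are each drawn as a triple bond on the left and as a double bond on the right. On the right, C7 is bonded to C9 and C2 is bonded to C5, so a ring closes. The product holds one new ring of five atoms, in addition to the phenyl group and the furan ring. The drawing shows the two ends and nothing of the way between them.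

The step drawn here, read from left to right, is a 1,3-dipolar cycloaddition of a nitrile ylide to an alkyne.

Distances and heights have to come from the calculation. The level is B3LYP-D3(BJ)/def2-SVP in the gas phase and the energies are given in electronic energy, unless something else is named; a barrier is counted from the complex of the two partners. The bond orders are of Wiberg's kind, in the IAO basis and the charges are IAO charges. C7-C9 and C2-C5 are the two pairs to check, each by its length and its bond order.

How far apart do C7 and C9 stand near the reactant end, and C2 and C5? At 3% of the stretch of the path in which the bonds change the electronic energy at B3LYP-D3(BJ)/def2-SVP in the gas phase is 5.8 kcal/mol above the complex of the two partners, with C7-C9 at 2.69 Å (bond order 0.08), C2-C5 at 3.01 Å (0.05).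

Where, along this path, does the transition state lie? The transition state comes at 31% of the stretch of the path in which the bonds change. And how much of the change in C7-C9 and C2-C5 has happened at that place? The two forming bonds have made 17% of their change in bond order at the transition state, on average: by that measure (under 40% early, over 60% late) it is early; where it lies on the way, in per cent of the stretch, is another measure.

How high does the path stand there? The calculation finds a barrier in electronic energy above the complex of the two partners at B3LYP-D3(BJ)/def2-SVP in the gas phase that comes to 7.9 kcal/mol. Beside it stands a barrier in electronic energy above the complex of the two partners at ωB97M-V/def2-TZVP//B3LYP-D3(BJ)/def2-SVP in the gas phase that comes to 9.5 kcal/mol. Along the path the bonds change in one stage.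

One pair of atoms at the reactant end proves nothing about the pair at the other, so back to the labels. What do C7-C9 and C2-C5 look like beyond the transition state? At 51% of the stretch of the path in which the bonds change the electronic energy at B3LYP-D3(BJ)/def2-SVP in the gas phase is 2.5 kcal/mol above the complex of the two partners, with C7-C9 at 2.22 Å (bond order 0.47), C2-C5 at 2.29 Å (0.42).

At 51% of that stretch the path is not yet at its end: the energy there lies 94.5 kcal/mol above the minimum at the product end of the path. The step as a whole comes to a reaction energy of -92.0 kcal/mol in electronic energy between the minima at the two ends of the path at B3LYP-D3(BJ)/def2-SVP in the gas phase.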